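`COc1cccc([C@:6]2(C)[CH2:4][CH:1]=[N:9]2)c1>>COc1cccc(/[C:6](C)=[N:9]/[CH:1]=[CH2:4])c1`

`CC(=O)O[C@:6]1(C)[CH2:4][CH:1]=[N:9]1>>CC(=O)O/[C:6](C)=[N:9]/[CH:1]=[CH2:4]`

Each of the two reactions drawn here, read from left to right, is a four-electron ring opening of a 1-azetine.

Only one thing differs between these two drawings: the group on C6, which is 3-methoxyphenyl in the 3-methoxyphenyl member and acetoxy in the acetoxy member. Each reactant is a four-membered ring with one nitrogen in it. Going round the ring, for my own later sanity: C1, carrying one hydrogen, is double-bonded to N9; N9 is singly bonded to C6; C6 is bonded to the methylene carbon C4; and C4 closes back onto C1. C6 also carries a methyl group in both members. The changed group sits directly on C6, an atom that loses a bond in the reaction. In the 3-methoxyphenyl member, a benzene ring is attached to C6 through one of its carbons, with the methoxy group meta to that attachment. In the acetoxy member, the group is attached to C6 through its single-bonded oxygen. The bond that breaks is C4-C6, which opens the ring, and no new bond forms as drawn. C4-C1 rises to a double bond, N9-C6 rises to a double bond, and C1-N9 drops to a single bond. The products are open chains: C1 and C4 make up a vinyl group on N9, and N9 is double-bonded to C6, which keeps its methyl group and the changed group.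

The two barriers have one kind of zero: the reactant at its lowest located minimum; both kinds of energy are asked on one set of geometries, optimised at B3LYP-D3(BJ)/def2-SVP, with the harmonic frequencies from there; the numbers compared are barriers at B3LYP-D3(BJ)/def2-SVP in the gas phase; two barriers that lie 1.0 kcal/mol or less apart count as too close to call; for the free energies every molecule counts as an ideal gas at 1 atm and 298.15 K.

In electronic energy one finds a barrier of 30.3 kcal/mol for the 3-methoxyphenyl member and of 28.8 kcal/mol for the acetoxy member; between the two lies a gap of 1.5 kcal/mol, the acetoxy member being the lower.

The 3-methoxyphenyl member's barrier stands at 29.1 kcal/mol and the acetoxy member's at 27.4 kcal/mol in free energy, a gap of 1.7 kcal/mol with the acetoxy member as the lower.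

The barriers move by -1.2 kcal/mol for the 3-methoxyphenyl member and by -1.4 kcal/mol for the acetoxy member between electronic energy and free energy; taken as the acetoxy member's barrier less the 3-methoxyphenyl member's, the gap is -1.5 kcal/mol in electronic energy and -1.7 kcal/mol in free energy, a move of 0.2 kcal/mol.

Across 399 counted pairs of 336 reactions in this class, the sizes of the moves have these medians: 1.6 kcal/mol for a barrier, 0.3 kcal/mol for a gap; for eight of ten gaps the move is 0.7 kcal/mol or less; counted over the 266 pairs whose gap is called in electronic energy: the same order in free energy in 251, the other order in none, too close to call in 15; this pair is one of those counted.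

Should a further pair of this class come up, the gap in electronic energy stands for the gap in free energy, give or take 0.7 kcal/mol in eight cases of ten; a single barrier is another matter: its median move, 1.6 kcal/mol, is at least twice the gap's, 0.3 kcal/mol; how true the harmonic treatment is lies outside these numbers.

With 0.2 kcal/mol, the move of this pair's gap lies within the 0.7 kcal/mol that eight of ten keep; the pair's order holds: the acetoxy member has the lower barrier in electronic energy and in free energy.

How often such an estimate holds was counted on some computed cases of the class; for further cases it may hold less often.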